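`C/[N+:7]([CH2-:2])=[CH:3]/[C:4](C)=O.CC(=O)[C:1](C)=[CH2:6]`

Two bonds have to be made, C3-C1 and C2-C6, in the reaction `C/[N+:7]([CH2-:2])=[CH:3]/[C:4](C)=O.CC(=O)[C:1](C)=[CH2:6]>>CC(=O)[C@@:1]1(C)[C@@H:3]([C:4](C)=O)[N:7](C)[CH2:2][CH2:6]1`.

As drawn, from left to right, this step is a 1,3-dipolar cycloaddition of an azomethine ylide to an alkene.

The dipole is `C/[N+:7]([CH2-:2])=[CH:3]/[C:4](C)=O`. Its nitrogen, N7, carries a methyl group and a formal positive charge, and it is bonded to both C2 and C3. C2 is a methylene end with a formal negative charge; C3 holds one hydrogen and is joined to C4, the carbonyl carbon of an acetyl group. The alkene is `CC(=O)[C:1](C)=[CH2:6]`, in which C1 carries a methyl group and an acetyl group and C6 is the methylene end of the double bond. C2 has to meet C6, and C3 has to meet C1. Those two contacts close a ring. The product `C[C:4](=O)[C@H:3]1[N:7](C)[CH2:2][CH2:6][C@@:1]1(C)C(C)=O` is a five-membered ring with one nitrogen in it. C1-C6 drops to a single bond, and so does C3-N7. C1 then has four carbon neighbours, and N7 bears its methyl group and no formal charge. What the drawing leaves open is how high the climb is and how the two new bonds share the path.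

Throughout, unless the sentence names something else, read every energy as electronic energy at B3LYP-D3(BJ)/def2-SVP in the gas phase and every barrier as measured from the complex of the two partners. Also, by bond order is meant the Wiberg bond order in the IAO basis, by charge the IAO charge.

The atoms to watch along the path are C3 and C1 on one side of the ring and C2 and C6 on the other. In the calculation, once 1% of the stretch of the path in which the bonds change lies behind, the electronic energy at B3LYP-D3(BJ)/def2-SVP in the gas phase has come to 2.9 kcal/mol above the complex of the two partners; C3-C1 measures 3.00 Å (bond order 0.04), C2-C6 measures 2.64 Å (0.10).

How high is the barrier? The computed climb comes out as a 6.2 kcal/mol barrier above the complex of the two partners, in electronic energy at B3LYP-D3(BJ)/def2-SVP in the gas phase. Beside it the calculation places a 10.5 kcal/mol barrier above the complex of the two partners, in electronic energy at ωB97M-V/def2-TZVP//B3LYP-D3(BJ)/def2-SVP in the gas phase.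

Where on the stretch does the transition state lie? The transition state is reached at 27% of the stretch of the path in which the bonds change. How far have the forming bonds changed at that point? At the transition state the two forming bonds stand, on average, at 26% of their change in bond order; under 40% counts as early and over 60% as late, so it is early; the per cent of the stretch measures something else, the place on the way.

Do C3-C1 and C2-C6 change together or one after the other? Along the path C3-C1 lags behind C2-C6. At what point of the stretch does each of these bonds reach the middle of its change? C2-C6 is half changed at 32% of the stretch of the path in which the bonds change, and C3-C1 is half changed at 69% of that stretch. Along the path the bonds change in one stage.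

The same two pairs of atoms, C3 and C1, C2 and C6, are the ones to look at once more. Here the calculation finds that once 99% of the stretch of the path in which the bonds change lies behind, the electronic energy at B3LYP-D3(BJ)/def2-SVP in the gas phase has come to 27.4 kcal/mol below the complex of the two partners; C3-C1 measures 1.63 Å (bond order 0.88), C2-C6 measures 1.55 Å (0.99). At 99% of that stretch the path is not yet at its end: the energy there lies 7.6 kcal/mol above the minimum at the product end of the path. Overall the step carries a reaction energy of -35.0 kcal/mol between the minima at the two ends of the path, in electronic energy at B3LYP-D3(BJ)/def2-SVP in the gas phase. With the geometries unchanged, a better level, ωB97M-V/def2-TZVP, gives this step a reaction energy of -45.1 kcal/mol.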